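The bonds to be made and broken can be read off `c1cccc(c1)C1=CC(N([C@@H](c2c[nH]c3ccccc32)[C:6]([O-:5])=O)C1=O)=O.[CH3:8][Br:9]>>C1=C(C(=O)N([C@@H](c2c[nH]c3ccccc23)[C:6](=O)[O:5][CH3:8])C1=O)c1ccccc1.[Br-:9]`: O5-C8 forms and C8-Br9 breaks. The change drawn is a halide displacement at carbon by a carboxylate. In the substrate, O5 bears the negative charge and is bonded to C6. In the bromomethane, C8 is bonded to Br9. On the product side, C8 is bonded to O5 in a methyl ester, and Br9 stands alone as bromide, carrying the negative charge. The rest of the substrate holds a five-membered ring with two carbonyl groups and a phenyl group, along with an indole unit, and as drawn these groups keep their connections.

How high is the saddle point between these two sides? And how far does the figure move when the kind of energy or the zero of the count is changed? For these questions, gas-phase electronic energy is meant, measured from the isolated molecules, where nothing else is named. Both energies and geometries were obtained with the neural network potential OrbMol v2. The saddle point carries a 3.3 kcal/mol barrier above the separate molecules, in electronic energy. One initial conformer stands behind the barrier.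

That number holds electronic energy alone. The next kind of energy on hand is free energy, with its low modes treated after Grimme. In that treatment, the entropy of each vibration lies between that of a harmonic oscillator and that of a free rotor, and the softer the vibration, the closer it comes to the rotor, while zero-point energy and enthalpy stay harmonic. Free energy (low modes treated after Grimme, at 298 K and 1 atm) in place of electronic energy raises the barrier from the isolated molecules by 12.1 kcal/mol. The free-energy figure for this saddle point is a 15.4 kcal/mol barrier above the separated molecules, in free energy.

There remains the zero of the count. Two partners can also form a minimum with both molecules in contact, and a barrier can be counted from there as well. How far apart do the two zeros lie? Counting from the two partners' complex instead of the separated molecules adds 11.0 kcal/mol to the electronic barrier. The same saddle point carries a 14.3 kcal/mol barrier above the complex of both partners, in electronic energy. Its free-energy counterpart is a 15.5 kcal/mol barrier above the partners' complex, in free energy. The potential approximates ωB97M-V/def2-TZVPD.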